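The forecaster thought of a closed ring the moment it saw the two structures. Here they are: `CCC[CH2:4][OH:8].Fc1ccccc1[N:5]=[CH2:3]>>CCC[CH:4]=[O:8].Fc1ccccc1[NH:5][CH3:3]`. The step drawn here, read from left to right, is an uncatalysed transfer of two hydrogens from an alcohol to an imine. Partner A is `CCC[CH2:4][OH:8]`, which bears H8, C4, O8 and H4, and partner B is `[CH2:3]=[N:5]c1ccccc1F`, which bears C3 and N5.

I read the drawing slowly. O8 carries H8 and is bonded to C4. C4 also carries H4 and a propyl chain. On the other side C3 is a methylene end, double-bonded to N5. N5 carries a benzene ring with a fluorine on the neighbouring ring carbon. Two bonds form: H4-C3 and H8-N5. Two bonds break: H4-C4 and O8-H8. C4-O8 rises to a double bond. C3-N5 drops to a single bond. So H8 leaves O8 for N5, and H4 leaves C4 for C3. That much I can commit to with no number in hand.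

Now I follow the forecaster's reasoning, one link at a time. The forecaster pictured H8 travelling as a proton and H4 travelling as a hydride. It reasoned that the two motions would be coupled. The forecaster argued that the hydride could leave C4 only as the oxygen lone pair built the carbonyl. It reasoned that the carbonyl would need its proton to depart toward N5.

The groups come next. The forecaster thought the propyl chain would ease the departure of the hydride somewhat. The forecaster thought the fluorinated ring would make the imine more electrophilic toward a hydride. It thought the same ring would make N5 a weaker proton acceptor. It reasoned that these two effects should roughly offset. The forecaster expected the two sides to lie near balance in energy. It reasoned that the gain on the imine side would pay for the cost on the alcohol side. The forecaster concluded that the transition state should sit near the middle of the path.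

Then the height. The forecaster reasoned that both hydrogens would move through partly broken bonds at once. It reasoned that the entropy cost of joining two molecules should add a further penalty. The forecaster concluded with one figure for the barrier in free energy.

Last, the lengths. The forecaster expected the proton transfer to be partway done at the transition state. It reasoned that the proton should trail the hydride slightly. The forecaster expected H8 to stay closer to O8 than to N5. The forecaster concluded with one length for H8-N5 and one for O8-H8.

I keep those commitments in view and open the calculation. One question at a time. Unless the sentence names something else, read every energy as free energy (harmonic, 1 M) at ωB97M-V/def2-TZVP on geometries from B3LYP-D3(BJ)/def2-SVP in the gas phase and every barrier as measured from the separated molecules.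

Is there a single crossing point between the two sides? The optimised transition state has a single imaginary frequency of 1339i cm-1. What moves in that mode? O8-H8 makes up 38% of the stretching of the four forming and breaking bonds in the imaginary mode, and H8-N5 makes up 28% of the stretching of the four forming and breaking bonds in the imaginary mode. H4-C3 makes up 18% of the stretching of the four forming and breaking bonds in the imaginary mode, and H4-C4 makes up 16% of the stretching of the four forming and breaking bonds in the imaginary mode.

Which pairing of frontier orbitals stands closest? The gap from the HOMO of partner A to the LUMO of partner B at B3LYP-D3(BJ)/def2-SVP, 5.9 eV, is smaller than the gap from the HOMO of partner B to the LUMO of partner A at B3LYP-D3(BJ)/def2-SVP, 7.7 eV.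

What does the change of shape cost, and what comes back as interaction? The 49.9 kcal/mol of electronic energy to distort partner A, the 7.4 kcal/mol of electronic energy to distort partner B and the electronic interaction energy of -43.0 kcal/mol between them add up to the barrier of 14.3 kcal/mol in electronic energy above the separated molecules at B3LYP-D3(BJ)/def2-SVP in the gas phase.

I turn to the free energy climb and step through the levels. Level after level on the same structures (the saddle point and the minima on both sides, from B3LYP-D3(BJ)/def2-SVP), the barrier in free energy (harmonic, 1 M) above the separated molecules in the gas phase reads 22.9 kcal/mol at B3LYP-D3(BJ)/def2-SVP, 25.3 kcal/mol at B3LYP-D3(BJ)/6-31G(d), 33.1 kcal/mol at M06-2X/6-311+G(d,p), 31.6 kcal/mol at ωB97X-D/def2-TZVP and 33.7 kcal/mol at ωB97M-V/def2-TZVP. The blind forecast of 37.0 kcal/mol for the barrier in free energy (harmonic, 1 M) above the separated molecules at ωB97M-V/def2-TZVP//B3LYP-D3(BJ)/def2-SVP in the gas phase turned out 3.3 kcal/mol too high.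

On to the geometry, bond by bond. I check O8-H8 now. Along the path I find O8-H8 at 0.98 Å at the reactant end of the path, and then O8-H8 at 1.28 Å at the transition state. The forecast of 1.15 Å for O8-H8 turned out 0.13 Å too short.

Then the bond that H8 makes. The path shows H8-N5 at 1.02 Å at the product end of the path, and it shows H8-N5 at 1.19 Å at the transition state. The forecast of 1.25 Å for H8-N5 turned out 0.06 Å too long, which counts as a hit. But the guess that H8 would stay closer to O8 than to N5 did not hold.

H4 is still open. For its two bonds I note H4-C4 at 1.11 Å at the reactant end of the path and H4-C3 at 1.11 Å at the product end of the path. Between those ends stand H4-C4 at 1.28 Å at the transition state and H4-C3 at 1.50 Å.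

Distances alone leave me short, so I move to the bonding. The charges are IAO charges and the bond orders are of Wiberg's kind, in the IAO basis, at B3LYP-D3(BJ)/def2-SVP. The bonds around H8 carry a bond order of 0.53 for H8-N5 at the transition state and a bond order of 0.36 for O8-H8. The bonds around H4 carry a bond order of 0.35 for H4-C3 and a bond order of 0.58 for H4-C4. The remaining pair shows a bond order of 1.26 for C4-O8 and a bond order of 1.40 for C3-N5.

How far has each bond come? H8-N5 has made 56% of its change in bond order, and O8-H8 has made 57% of its change in bond order. H4-C3 has made 37% of its change in bond order, and H4-C4 has made 39% of its change in bond order. The guess that the proton would trail the hydride did not hold: the proton leads. The four forming and breaking bonds have made 47% of their change in bond order on average. The blind forecast that the transition state would be central holds: the transition state is central.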